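The reaction as drawn is `C1C[N+:4]([O-:5])=[CH:9]C1.CN(C)C(=O)[C:2]#[N:7]>>CN(C)C(=O)[C:2]1=[N:7][C@@H:9]2CCC[N:4]2[O:5]1`. On the left, O5 carries a negative formal charge and sits on N4, which carries the positive charge and a double bond to C9. N4 and C9, which bears one hydrogen, share a five-membered ring with three methylene groups. In the second molecule, C2 carries the dimethylamide group and a triple bond to N7. Two bonds form, C9-N7 and O5-C2. C9-N4 drops to a single bond, and N7-C2 is drawn as a double bond in the product. The product holds a new five-membered ring made of C2, N7, C9, N4 and O5. As drawn, from left to right, this step is a 1,3-dipolar cycloaddition of a nitrone to a nitrile.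

Which number is the barrier of this step? What happens to it from one kind of energy to the next, and from where is it counted? For what follows, the level is ωB97M-V/def2-TZVP//B3LYP-D3(BJ)/def2-SVP in the gas phase and the energies are given in electronic energy, unless something else is named; a barrier is counted from the separated molecules. The calculation gives a 7.1 kcal/mol barrier in electronic energy above the separated molecules at ωB97M-V/def2-TZVP//B3LYP-D3(BJ)/def2-SVP in the gas phase. With the vibrational ground state included, the step has an 8.6 kcal/mol barrier in electronic energy with zero-point energy above the separated molecules at ωB97M-V/def2-TZVP//B3LYP-D3(BJ)/def2-SVP in the gas phase. Next comes an 8.0 kcal/mol barrier in enthalpy above the separated molecules at ωB97M-V/def2-TZVP//B3LYP-D3(BJ)/def2-SVP in the gas phase. The first kind of free energy brings a marked step in the sequence: going from electronic energy to free energy (harmonic, 1 atm) at B3LYP-D3(BJ)/def2-SVP in the gas phase raises the barrier, counted from the separated molecules, by 14.4 kcal/mol. The saddle point then stands at a 21.5 kcal/mol barrier in free energy (harmonic, 1 atm) above the separated molecules at ωB97M-V/def2-TZVP//B3LYP-D3(BJ)/def2-SVP in the gas phase.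

The treatment of low modes after Grimme places the entropy of each vibration between that of a harmonic oscillator and that of a free rotor, the closer to the rotor the softer the vibration, and leaves zero-point energy and enthalpy harmonic. This treatment yields a 22.3 kcal/mol barrier in free energy (low modes after Grimme, 1 atm) above the separated molecules at ωB97M-V/def2-TZVP//B3LYP-D3(BJ)/def2-SVP in the gas phase. The other standard state gives a 19.6 kcal/mol barrier in free energy (harmonic, 1 M) above the separated molecules at ωB97M-V/def2-TZVP//B3LYP-D3(BJ)/def2-SVP in the gas phase. With the low modes after Grimme, it gives a 20.4 kcal/mol barrier in free energy (low modes after Grimme, 1 M) above the separated molecules at ωB97M-V/def2-TZVP//B3LYP-D3(BJ)/def2-SVP in the gas phase.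

Each of these barriers starts from the separated molecules. The two partners also form a complex, and this minimum at the reactant end of the path is a starting point of its own. Counted from there, the step has a 19.5 kcal/mol barrier in electronic energy above the complex of the two partners at ωB97M-V/def2-TZVP//B3LYP-D3(BJ)/def2-SVP in the gas phase. The same complex as zero yields a 21.5 kcal/mol barrier in free energy (low modes after Grimme, 1 atm) above the complex of the two partners at ωB97M-V/def2-TZVP//B3LYP-D3(BJ)/def2-SVP in the gas phase. Counted from the complex of the two partners the barrier in electronic energy at B3LYP-D3(BJ)/def2-SVP in the gas phase is 14.3 kcal/mol higher than counted from the separated molecules. One caution: in a basis of this size each partner borrows the other's basis functions once the two are close, which lowers the complex and the transition state by a few kcal/mol against the separated molecules (basis-set superposition).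

The path ends at the product. The step has a reaction energy of -15.8 kcal/mol in electronic energy between the minima at the two ends of the path at ωB97M-V/def2-TZVP//B3LYP-D3(BJ)/def2-SVP in the gas phase. The calculation also finds a reaction energy of -11.3 kcal/mol in electronic energy between the minima at the two ends of the path at B3LYP-D3(BJ)/def2-SVP in the gas phase.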